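Let us put the reaction on the board: `C[C:7](C)=[CH:9]N.C=[C:1](C)[NH:4]N>>C=[C:1](C)[C:7](C)(C)[C@H:9](N)[NH:4]N`. The forecaster pictured a four-center group transfer of N4 from C1 to C9. The forecaster argued that a thermal addition of a sigma bond across a pi bond through such a cycle would have no favourable orbital topology. It expected a barrier well above those of pericyclic steps through larger rings. The forecaster reasoned that neither molecule would offer a clearly electrophilic site, so that polar relief should be unavailable. The forecaster thought the substituents gathering on C7 and C9 should add to the cost. The forecaster concluded that all three burdens would enter its estimate of the barrier.

What about the position of the transition state? The forecaster judged the exchange of a carbon-carbon pi bond and a carbon-nitrogen sigma bond for a carbon-carbon sigma bond and a carbon-nitrogen sigma bond to be only mildly favourable. It inferred that the transition state should sit near the middle of the path. The forecaster expected both partial nitrogen bonds to be long and comparable, with forming N4-C9 slightly longer than breaking N4-C1.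

Let us name the players: partner A is `C=[C:1](C)[NH:4]N`, which bears C1 and N4, and partner B is `C[C:7](C)=[CH:9]N`, which bears C7 and C9. Reading the drawing once more, N4 is bonded to C1 and carries a further nitrogen, C1 also carries a methyl group and a methylene end, C7 carries two methyl groups, and C9 carries an amino group. In the product, C1 keeps its methylene end and its methyl group and is bonded to C7, while N4 is bonded to C9. So C1-C7 forms, N4-C9 forms, N4-C1 breaks, and C7-C9 drops to a single bond.

We now open the calculation at the saddle point, where we find a single imaginary frequency of 366i cm-1. The path has a single stage. We take the nitrogen bonds one at a time. Our reference for the new bond at C9 is N4-C9 measuring 1.47 Å at the product end of the path, and the optimised structure has N4-C9 measuring 1.96 Å at the transition state. The forecast of 2.10 Å for N4-C9 is 0.14 Å longer than the calculated value and counts as a hit. For the bond that is being given up, we compare N4-C1 measuring 1.41 Å at the reactant end of the path with N4-C1 measuring 1.54 Å at the transition state. The forecast of 2.05 Å for N4-C1 is 0.51 Å longer than the calculated value. Setting the two nitrogen contacts side by side, N4-C9 at the transition state, 1.96 Å, is longer than N4-C1, 1.54 Å. That leaves the new carbon-carbon bond, with C1-C7 measuring 1.54 Å at the product end of the path and C1-C7 measuring 1.72 Å at the transition state.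

We need one convention now: charges are IAO charges and bond orders are Wiberg bond orders in the IAO basis. How far has each bond come? The saddle point carries C1-C7 with a bond order of 0.73 at the transition state, N4-C9 with a bond order of 0.45 and N4-C1 with a bond order of 0.83. The old double bond shows C7-C9 with a bond order of 1.05. Turning to progress, C1-C7 stands at 75% of its change in bond order, N4-C9 stands at 46% of its change in bond order, and N4-C1 stands at 24% of its change in bond order. On average the three forming and breaking bonds stand at 48% of their change in bond order. The blind forecast that the transition state would be central holds: the transition state is central. As for the sequence, along the path N4-C9 lags behind C1-C7, and along the path N4-C1 lags behind N4-C9. The imaginary mode has its own emphasis, and N4-C9 makes up 78% of the stretching of the three forming and breaking bonds in the imaginary mode.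

Now we come to energies: what follows is electronic energy at B3LYP-D3(BJ)/def2-SVP in the gas phase wherever nothing else is named, with each barrier counted from the separated molecules. The frontier orbitals are a good place to begin. Partner A has the HOMO of partner A at -5.5 eV and the LUMO of partner A at 0.8 eV, and partner B has the HOMO of partner B at -5.1 eV and the LUMO of partner B at 1.3 eV. Looking across the two pairings, the gap from the HOMO of partner A to the LUMO of partner B, 6.8 eV, is larger than the gap from the HOMO of partner B to the LUMO of partner A, 6.0 eV. Next we ask what each partner pays in getting to the saddle point. Here the electronic distortion energy of partner A at B3LYP-D3(BJ)/def2-SVP in the gas phase, 50.3 kcal/mol, is larger than that of partner B, 32.8 kcal/mol. Opposite that cost stands an electronic interaction energy of -25.9 kcal/mol between the two distorted partners at the transition state at B3LYP-D3(BJ)/def2-SVP in the gas phase. We come at last to the climb itself, where the calculation gives a barrier of 57.1 kcal/mol in electronic energy above the separated molecules at B3LYP-D3(BJ)/def2-SVP in the gas phase. The blind forecast of 46.0 kcal/mol for the barrier in electronic energy above the separated molecules at B3LYP-D3(BJ)/def2-SVP in the gas phase lies 11.1 kcal/mol under the calculated value.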